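The forecaster could see the drawn structures and the list of bonds that change, and it could see no number of the calculation. The reaction as drawn is `O=S(c1sc2ccc(OCC)c(NC(=O)CNC[N:1]3CCN(CC3)C(OC(C)(C)C)=O)c2n1)(C)=O.[CH3:6][Cl:8]>>c1cc2sc(S(=O)(=O)C)nc2c(c1OCC)NC(CNC[N+:1]1(CCN(C(OC(C)(C)C)=O)CC1)[CH3:6])=O.[Cl-:8]`. In kind, the step is a substitution of halide by a tertiary amine. In the substrate, N1 is a ring nitrogen bonded to two ring carbons and to an exocyclic methylene, and the chloromethane holds C6 bonded to Cl8. The bond N1-C6 forms and the bond C6-Cl8 breaks. In the product, N1 bears a formal positive charge and four bonds to carbon, and Cl8 is chloride.

The forecaster reasoned that the step would separate charge between two neutral partners, and it concluded that this should push the barrier up. The forecaster thought that the second nitrogen on the exocyclic methylene would make N1 slightly less electron-rich. The forecaster assumed that the carbamate on the far ring nitrogen would withdraw a little more density through the ring. Both effects should raise the barrier slightly compared with a simple trialkylamine. The forecaster expected the amine and amide hydrogens of the flexible side chain to fold toward the departing chloride. Such contacts should stabilize the growing negative charge, and the large polarizable aromatic system should help as well. The forecaster argued that these contacts would strengthen as chloride developed, and that they would lower the barrier relative to an unassisted amine. The forecaster pictured C6-Cl8 stretched beyond its normal length at the saddle point, and it expected N1-C6 to remain longer than the final bond.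

The neural network potential OrbMol v2 gave both energies and geometries. Gas-phase free energy (low modes treated after Grimme, 298 K, 1 atm) is meant, measured from the complex of both partners, save where noted. How high is the step? In the calculation this step has a barrier of 32.4 kcal/mol. The blind forecast of 25.0 kcal/mol for the barrier lay 7.4 kcal/mol too low. The path was traced from one starting conformer.

How far have the two bonds changed at the transition state? GFN2-xTB supplied both the charges and the Wiberg bond orders. The computation gives a bond order of 0.41 for N1-C6 in the transition structure and a bond order of 0.52 for C6-Cl8. The substrate has given up charge at the saddle point, and the chloromethane has taken up charge at the transition state.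

Next come the lengths of the new bond. The optimised structures have N1-C6 at 1.48 Å at the product end and N1-C6 measuring 1.93 Å in the transition structure. For the forming bond, the guess of 2.02 Å for N1-C6 ended up 0.09 Å too long. The other bond is the breaking one. Its computed values are C6-Cl8 measuring 1.79 Å in the path's first minimum and C6-Cl8 measuring 2.33 Å at the saddle. The guess of 2.38 Å for C6-Cl8 ended up 0.05 Å too long. The potential was trained to match ωB97M-V in def2-TZVPD.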